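`Br/[CH:9]=[CH:8]/[CH:3]=[CH2:4].O=C1C=C(Cl)C(=O)[CH:1]=[CH:2]1`

Let us draw the ring in which the bonds change: C1, C2, C9, C8, C3 and C4, six atoms in the transition state, which is the exo one. The diene `[CH2:4]=[CH:3]/[CH:8]=[CH:9]/Br` brings C4, C3, C8 and C9, with bromine on C9. The quinone `O=C1[CH:2]=[CH:1]C(=O)C(Cl)=C1` brings C1 and C2, the ring double bond that carries only hydrogens; the chlorine stands on the other one. C4-C1 forms and C9-C2 forms. C4-C3 drops to a single bond, C8-C9 drops to a single bond, C1-C2 drops to a single bond, and C3-C8 rises to a double bond. We end at `O=C1C=C(Cl)C(=O)[C@@H]2CC=C[C@@H](Br)[C@H]12`.

Now the questions go on the board. How high is the barrier? In which kind of energy do we quote it? And from which starting point do we count?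

We fix a convention before any number: unless something else is named, an energy here is an electronic energy at ωB97M-V/def2-TZVP on geometries from B3LYP-D3(BJ)/def2-SVP in the gas phase, and a barrier is counted from the separated molecules. With that settled, the saddle point stands at a 17.3 kcal/mol barrier in electronic energy above the separated molecules at ωB97M-V/def2-TZVP//B3LYP-D3(BJ)/def2-SVP in the gas phase.

We walk through the kinds of energy one at a time. With the vibrations at rest included, the calculation gives a 19.0 kcal/mol barrier in electronic energy with zero-point energy above the separated molecules at ωB97M-V/def2-TZVP//B3LYP-D3(BJ)/def2-SVP in the gas phase. Next comes an 18.2 kcal/mol barrier in enthalpy above the separated molecules at ωB97M-V/def2-TZVP//B3LYP-D3(BJ)/def2-SVP in the gas phase. The step to free energy is the one we underline on the board, and we write a 32.6 kcal/mol barrier in free energy (harmonic, 1 atm) above the separated molecules at ωB97M-V/def2-TZVP//B3LYP-D3(BJ)/def2-SVP in the gas phase. What does the treatment of the low modes do to it? We find a 33.4 kcal/mol barrier in free energy (low modes after Grimme, 1 atm) above the separated molecules at ωB97M-V/def2-TZVP//B3LYP-D3(BJ)/def2-SVP in the gas phase.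

Then the standard state. The standard state of a free energy for dissolved species is a fixed reference concentration of one mole per litre for every species, in place of the reference pressure used for a gas. In the harmonic treatment this convention leaves us with a 30.7 kcal/mol barrier in free energy (harmonic, 1 M) above the separated molecules at ωB97M-V/def2-TZVP//B3LYP-D3(BJ)/def2-SVP in the gas phase.

The remaining question is the starting point. The two partners can meet in a complex ahead of the saddle point, and that complex is a zero of its own. Counting from it, the same saddle point shows a 20.4 kcal/mol barrier in electronic energy above the complex of the two partners at ωB97M-V/def2-TZVP//B3LYP-D3(BJ)/def2-SVP in the gas phase. In free energy we write beside it a 23.9 kcal/mol barrier in free energy (harmonic, 1 M) above the complex of the two partners at ωB97M-V/def2-TZVP//B3LYP-D3(BJ)/def2-SVP in the gas phase. How far apart do the two zeros lie on the geometry level itself? There, counted from the complex of the two partners the barrier in electronic energy at B3LYP-D3(BJ)/def2-SVP in the gas phase is 6.5 kcal/mol higher than counted from the separated molecules. One caution: in a basis of this size each partner borrows the other's basis functions once the two are close, which lowers the complex and the transition state by a few kcal/mol against the separated molecules (basis-set superposition).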